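`O=c1o[cH:5][cH:7][cH:3][cH:1]1.CC(=O)/[CH:9]=[CH:6]/Cl>>CC(=O)[C@@H:9]1[C@@H:5]2OC(=O)[C@@H:1]([CH:3]=[CH:7]2)[C@H:6]1Cl`

`O=c1o[cH:5][cH:7][cH:3][cH:1]1.CC(=O)/[CH:9]=[CH:6]/C(F)(F)F>>CC(=O)[C@H:9]1[C@H:5]2OC(=O)[C@H:1]([CH:3]=[CH:7]2)[C@@H:6]1C(F)(F)F`

The two reactions drawn here belong to one class: read from left to right, each is a Diels-Alder reaction of a 2-pyrone with an alkene.

Same in both: the diene is the pyrone `O=c1[cH:1][cH:3][cH:7][cH:5]o1`, a six-membered ring of one oxygen and five carbons. The carbonyl carbon sits next to the ring oxygen and carries the exocyclic oxygen; from there the ring runs C1, C3, C7, C5 and back to the ring oxygen. Each of those four carbons carries one hydrogen. The partner is an alkene with the double bond C6-C9, and C9 carries an acetyl group in both members. Two bonds form, C1-C6 and C5-C9, and no bond breaks. In the same step C6-C9 drops to a single bond, C1-C3 and C7-C5 each drop to a single bond, and C3-C7 rises to a double bond. The one changed group sits on C6, an atom that gains a new bond: a chlorine atom in the chloro member (`CC(=O)/[CH:9]=[CH:6]/Cl`), a trifluoromethyl group, attached through its carbon, in the trifluoromethyl member (`CC(=O)/[CH:9]=[CH:6]/C(F)(F)F`). The products are bridged bicyclic lactones, `CC(=O)[C@H:9]1[C@H:6](Cl)[C@@H:1]2[CH:3]=[CH:7][C@H:5]1OC2=O` for the chloro member and `CC(=O)[C@@H:9]1[C@@H:6](C(F)(F)F)[C@H:1]2[CH:3]=[CH:7][C@@H:5]1OC2=O` for the trifluoromethyl member. C1 and C5 are the bridgeheads, linked through the lactone unit, through C3-C7 and through C6-C9. The changed group stays on C6, the acetyl group on C9.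

The level and the medium stay the same throughout: B3LYP-D3(BJ)/def2-SVP, in the gas phase; the geometries come from B3LYP-D3(BJ)/def2-SVP for both kinds of energy, the harmonic frequencies from the same level; for either member a barrier is the height above the separated molecules; which barrier is the lower is said only for gaps over 1.0 kcal/mol; the free energies are for 298.15 K, each molecule taken as an ideal gas at 1 atm; from two separated molecules a barrier in free energy also counts the free motion that is lost when the two move as one at the saddle point, which the electronic energy leaves out.

The barriers in electronic energy are 16.3 kcal/mol for the chloro member and 11.7 kcal/mol for the trifluoromethyl member; the gap is 4.6 kcal/mol, and the lower barrier is the trifluoromethyl member's.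

In free energy the calculation gives 31.9 kcal/mol for the chloro member and 27.9 kcal/mol for the trifluoromethyl member: the two lie 4.0 kcal/mol apart, and the trifluoromethyl member has the lower barrier.

The change from electronic energy to free energy moves the chloro member's barrier by +15.6 kcal/mol and the trifluoromethyl member's by +16.2 kcal/mol; taken as the trifluoromethyl member's barrier less the chloro member's, the gap is -4.6 kcal/mol in electronic energy and -4.0 kcal/mol in free energy, a move of 0.6 kcal/mol.

For the 178 pairs counted in this class, which 125 reactions make up, the sizes of the moves have these medians: 15.0 kcal/mol for a barrier, 0.4 kcal/mol for a gap; for eight of ten gaps the move is 0.7 kcal/mol or less; among the 128 pairs with a called gap in electronic energy the order is the same in free energy for 116, the other way round for 1 and too close to call for 11; this pair is among those counted.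

If a further pair of this class is in question, the gap in electronic energy carries over to free energy as it is, within 0.7 kcal/mol in eight cases of ten; against a gap's 0.4 kcal/mol, a barrier's own median move is 15.0 kcal/mol: twice as much or more; these numbers leave aside how near the harmonic treatment comes to the truth.

This pair's gap moves by 0.6 kcal/mol, within the allowance of 0.7 kcal/mol; and the order stands: the lower barrier is the trifluoromethyl member's in electronic energy and in free energy.

How often such an estimate holds was counted on some computed cases of the class; for further cases it may hold less often.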